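`FC(F)[C:4]([O:6][CH2:7][CH:1]=[CH2:8])=[CH2:3]`

The bonds that change lie in a ring of six atoms: C3, C4, O6, C7, C1 and C8. In the reactant `FC(F)[C:4]([O:6][CH2:7][CH:1]=[CH2:8])=[CH2:3]` the oxygen O6 links two fragments. On one side stands C4, which carries the difluoromethyl group and a double bond to the methylene end C3. On the other side stands the chain of C7, C1 and C8, with a double bond at the C1-C8 end. To reach the product `FC(F)[C:4](=[O:6])[CH2:3][CH2:8][CH:1]=[CH2:7]`, C3-C8 forms and O6-C7 breaks. The other four bonds of the ring change their order as drawn: C4-O6 rises to a double bond, C7-C1 rises to a double bond, C3-C4 drops to a single bond, and C1-C8 drops to a single bond. The difluoromethyl group stays on C4 throughout and ends next to the new carbonyl group. In the calculation the six reacting atoms pass through a chair at the transition state.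

How high does this saddle point lie above the reactant? And is that height one number, or does it depend on how it is evaluated? A convention is needed before any value is quoted: energies are given in electronic energy at ωB97M-V/def2-TZVP//B3LYP-D3(BJ)/def2-SVP in the gas phase, unless something else is named, and a barrier is counted from the reactant at its lowest located minimum. Under this convention the rearrangement has a barrier of 29.5 kcal/mol in electronic energy above the reactant at its lowest located minimum at ωB97M-V/def2-TZVP//B3LYP-D3(BJ)/def2-SVP in the gas phase.

What do other levels give for the same geometries? Set side by side, with the saddle point and the minima on both sides kept as optimised at B3LYP-D3(BJ)/def2-SVP, the barrier in electronic energy above the reactant at its lowest located minimum in the gas phase comes to 23.1 kcal/mol at B3LYP-D3(BJ)/def2-SVP, 21.1 kcal/mol at B3LYP-D3(BJ)/6-31G(d), 26.4 kcal/mol at PBE0-D3(BJ)/def2-TZVP, 30.1 kcal/mol at ωB97X-D/def2-TZVP and 29.5 kcal/mol at ωB97M-V/def2-TZVP. Each of these values can also be referred to the level at which the structures were optimised. With the second basis set, going from B3LYP-D3(BJ)/def2-SVP to B3LYP-D3(BJ)/6-31G(d)//B3LYP-D3(BJ)/def2-SVP, in electronic energy in the gas phase, lowers the barrier, counted from the reactant at its lowest located minimum, by 1.9 kcal/mol. For the next functional, going from B3LYP-D3(BJ)/def2-SVP to PBE0-D3(BJ)/def2-TZVP//B3LYP-D3(BJ)/def2-SVP, in electronic energy in the gas phase, raises the barrier, counted from the reactant at its lowest located minimum, by 3.3 kcal/mol. Finally, going from B3LYP-D3(BJ)/def2-SVP to ωB97X-D/def2-TZVP//B3LYP-D3(BJ)/def2-SVP, in electronic energy in the gas phase, raises the barrier, counted from the reactant at its lowest located minimum, by 7.0 kcal/mol.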